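A: The step as drawn: `C(N(c1[c:1]c(c(cc1Cl)Cn1nc(oc1=O)-c1ccc(C(F)(F)F)cc1)O)C[CH:9]=[CH2:6])(CN1CCN(c2ccccc2)CC1)=O>>c12[c:1](c(c(cc1Cl)Cn1c(=O)oc(n1)-c1ccc(C(F)(F)F)cc1)O)[C@H:9]([CH2:6])CN2C(CN1CCN(CC1)c1ccccc1)=O`. C1 is a ring carbon with neither hydrogen nor substituent. One neighbour bears the hydroxyl group; the other bears the amide nitrogen.

B: What else sits on that nitrogen?

A: An allyl group and the carbonyl carbon of the amide, whose side chain holds the phenylpiperazine. In the allyl group a methylene is bonded to C9, and C9 is double-bonded to the terminal C6. The chlorine stands on the ring carbon on the far side of the nitrogen-bearing carbon.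

B: Which bonds have to change?

A: Read left to right, the step is a five-membered ring closure by an aryl radical onto an allyl group. C9-C1 forms, and C6-C9 becomes a single bond. No bond breaks. In the product, C9 is a ring carbon carrying C6 as a methylene radical.

B: Then two questions on the transition state. How far apart are C9 and C1, and how much has the double bond lengthened?

A: The transition state has a C9-C1 length of 2.32 Å at the saddle, beside C6-C9 measuring 1.34 Å at the saddle.

B: What are the lengths to compare these with?

A: The optimised structures give a C6-C9 separation of 1.32 Å at the path's start. They also give C9-C1 at 1.52 Å at the product end, with a C6-C9 distance of 1.48 Å at the path's end.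

B: How high does the barrier lie, then?

A: For the energies, gas-phase electronic energy is meant, measured from the path's first minimum. A neural network potential named OrbMol v2 produced both energies and geometries. The ring closure has a barrier of 2.5 kcal/mol. The barrier is that of one starting conformer.

B: And where does the step finish?

A: The computation finds a reaction energy of -34.6 kcal/mol, between the path's two minima. The potential mimics ωB97M-V/def2-TZVPD.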